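`CC(=O)N(C)[CH2:7][C:8](=O)[CH:3]=[N+:4]=[N-:2]`

What has to be made and what has to be broken? Start with the labels. C3-N4 breaks, C7-C8 breaks, and C7-C3 forms. C8-C3 rises to a double bond, and N4-N2 rises to a triple bond. Those are the bonds to keep in view, and each of them can be checked against the drawings. In the reactant `CC(=O)N(C)[CH2:7][C:8](=O)[CH:3]=[N+:4]=[N-:2]`, C7 is a methylene carbon that holds the amide nitrogen, and that nitrogen also carries a methyl group and an acetyl group. C7 is bonded to the carbonyl carbon C8. C8 is bonded to C3, and C3 holds the diazo unit, with the formal positive charge on N4 and the formal negative charge on N2. On the other side stand `CC(=O)N(C)[CH2:7][CH:3]=[C:8]=O` and `[N:4]#[N:2]`. C7 now sits on C3, C3 is doubly bonded to C8, and C8 keeps its oxygen. N4 and N2 have left as a separate molecule. C3 carries one hydrogen on both sides, and C7 carries two on both sides.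

The step drawn here, read from left to right, is a Wolff rearrangement.

The drawings give the start and the finish. They give no heights and no distances along the way, and a careful reader takes none on trust. What has to be known? Where along the path does the transition state lie? How high is it? Do the three bonds that break or form change together or one after the other? Each of these questions needs its own number, and each number needs its terms stated. The level is B3LYP-D3(BJ)/def2-SVP in the gas phase and the energies are given in electronic energy, unless something else is named; a barrier is counted from the minimum at the reactant end of the path. By bond order is meant the Wiberg bond order in the IAO basis.

Take the near side of the stretch, and read three distances there: the one that has to close and the two that have to open. In the calculation, at 1% of the stretch of the path in which the bonds change the electronic energy at B3LYP-D3(BJ)/def2-SVP in the gas phase is 14.8 kcal/mol above the minimum at the reactant end of the path, with C7-C3 at 2.53 Å (bond order 0.01), C7-C8 at 1.57 Å (0.90), C3-N4 at 1.46 Å (1.15).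

Next comes the top of the climb. Where along the stretch does it stand? The transition state lies at 34% of the stretch of the path in which the bonds change. What do the same three bonds look like at that spot? At 34% of the stretch of the path in which the bonds change the electronic energy at B3LYP-D3(BJ)/def2-SVP in the gas phase is 42.5 kcal/mol above the minimum at the reactant end of the path, with C7-C3 at 2.27 Å (bond order 0.16), C7-C8 at 1.66 Å (0.71), C3-N4 at 2.07 Å (0.28). A position needs a verdict that can be defended, so ask how it is judged. Judged by how far the bond changes have come, the transition state is early.

How high is this saddle point, counted properly? Its height comes out as a barrier in electronic energy above the minimum at the reactant end of the path at B3LYP-D3(BJ)/def2-SVP in the gas phase that comes to 42.5 kcal/mol. Beside it stands a barrier in electronic energy above the minimum at the reactant end of the path at ωB97M-V/def2-TZVP//B3LYP-D3(BJ)/def2-SVP in the gas phase that comes to 36.2 kcal/mol.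

Now the question of sequence, which a single structure can leave open. Do the bonds move as one? Along the path C7-C3 lags behind C3-N4, and Along the path C7-C8 lags behind C3-N4. Where does each bond reach the middle of its change? C3-N4 reaches half of its change at 18% of the stretch of the path in which the bonds change, C7-C8 reaches half of its change at 53% of that stretch, and C7-C3 reaches half of its change at 65% of that stretch. Does the path stop at an intermediate on the way? The path runs in one stage.

One more look remains, at the far side of the stretch. The atom to watch is C7, held between C3 and C8, and C3-N4 is worth a last check too. At 99% of the stretch of the path in which the bonds change the electronic energy at B3LYP-D3(BJ)/def2-SVP in the gas phase is 4.4 kcal/mol below the minimum at the reactant end of the path, with C7-C3 at 1.58 Å (bond order 0.89), C7-C8 at 2.16 Å (0.08), C3-N4 at 2.96 Å (0.00). The point at 99% of that stretch is not the path's end: its energy stands 19.5 kcal/mol above the minimum at the product end of the path. The calculation gives a -23.9 kcal/mol reaction energy in electronic energy between the minima at the two ends of the path at B3LYP-D3(BJ)/def2-SVP in the gas phase. For steps of this kind the more reliable ωB97M-V/def2-TZVP puts the reaction energy about 10 kcal/mol lower than B3LYP-D3(BJ)/def2-SVP does, which would make it about -34 kcal/mol for this step.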